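Question: for the exchange `[H]/N=[C:9](/C)[NH2:4].[H]/N=[CH:5]/[N:8](C)O>>[H]/N=[C:9](/C)[N:8](C)O.[H]/N=[CH:5]/[NH2:4]`, what does a reading of the structures alone say about the barrier, about the lengths of C5-N4 and N8-C5 at the saddle point and about the position of the transition state, and what does the calculation give for each?

The forecaster thought at once of a four-centre exchange between two amidines, with no catalyst and no proton shuttle at hand. It reasoned that an exchange of this kind would normally cost a great deal of energy. The forecaster argued that both carbons could accept a nucleophile and become tetrahedral-like. It reasoned that each new bond could begin as donation from a nitrogen lone pair into the pi-star orbital of the carbon-nitrogen double bond, so the cost should be less than at a saturated carbon. The barrier was nevertheless expected to be large, because the forecaster thought that conjugation would be given up in both partners, that a small ring would be costly and that the lone pairs would repel one another.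

On the position of the transition state, the forecaster reasoned that each amidine carbon-nitrogen bond would be swapped for one much like it, so the two sides should lie close in energy. It concluded that the transition state should be central.

For the two lengths, the forecaster judged C5 to be the more open and more electrophilic carbon and N4 the better nucleophile, so C5-N4 should be fairly well formed. The forecaster thought that the hydroxyl group on N8 would weaken N8-C5 and would make N8 a better leaving group and a poorer donor, so that this bond should be noticeably stretched.

Now the structures themselves. The reactants are `[H]/N=[C:9](/C)[NH2:4]` and `[H]/N=[CH:5]/[N:8](C)O`, the products `[H]/N=[C:9](/C)[N:8](C)O` and `[H]/N=[CH:5]/[NH2:4]`. N8-C9 forms and C5-N4 forms. C9-N4 breaks and N8-C5 breaks. At the transition state the reacting atoms C9, N4, C5 and N8 make up a ring of four atoms.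

The RGD1 data set gives the saddle point and the energies: electronic energies at B3LYP-D3/TZVP in the gas phase, each side as the set optimised it, each molecule on its own. Ours, on the set's geometries, are the bond orders (Wiberg, IAO basis) and the IAO charges, at B3LYP-D3(BJ)/def2-SVP. The set assigned the saddle point to this reaction with a trained classifier, and it reports no path followed from it at a DFT level.

The bond from the amino nitrogen to the formamidine carbon is taken up at the outset of the answer proper. The optimised saddle point has C5-N4 at 1.52 Å at the transition state, and the forecast of 1.60 Å for C5-N4 was 0.08 Å too long, which counts as a hit. Its partner at C5 is the bond to the nitrogen that bears the methyl and hydroxyl groups: the same geometry shows N8-C5 at 1.83 Å. The forecast of 1.75 Å for N8-C5 was 0.08 Å too short, which counts as a hit. The other two ring bonds, those at C9, appear as N8-C9 at 1.88 Å and C9-N4 at 1.61 Å.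

The bond orders say how far each bond has come. At C5, C5-N4 has made 72% of its change in bond order, and N8-C5 has made 60% of its change in bond order. At C9, N8-C9 has made 40% of its change in bond order, and C9-N4 has made 38% of its change in bond order. For the ring as a whole, on average the four forming and breaking bonds stand at 52% of their change in bond order. As to where the saddle point stands between the two sides: the blind forecast that the transition state would be central holds: this is a central transition state.

The energies remain. The two sides differ by a reaction energy that comes to 1.5 kcal/mol. For the back reaction the calculation has a reverse barrier above the separate products that comes to 62.7 kcal/mol. In the forward direction the saddle point stands at a barrier of 64.2 kcal/mol above the separate reactants, and the blind forecast of 70.0 kcal/mol for the barrier was 5.8 kcal/mol too high.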